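Look at the groups on and next to the reacting atoms in this reaction as drawn: `C[S@@:8](=[O:7])[C:6](C)(C(C#N)C#N)[CH3:4]>>C[S:8][OH:7].C[C:6](C(C#N)C#N)=[CH2:4]`. As drawn, from left to right, this step is a sulfoxide syn elimination. What do you find on the sulfur? S8 carries a methyl group, the oxygen O7 through a double bond, and the carbon C6, and it is drawn as a stereocentre. And on C6? Besides S8, it holds a methyl group, a dicyanomethyl group, whose central carbon bears two cyano groups and one hydrogen, and the methyl carbon C4, which carries H4. Which bonds change? Three are drawn as forming or breaking. H4 passes from C4 to O7: H4-C4 breaks and H4-O7 forms. C6-S8 breaks as well, and this separates the molecule into two products. The sulfur fragment is `C[S:8][OH:7]`, a sulfenic acid in which S8 bears its methyl group and the hydroxyl oxygen O7, with S8-O7 dropping to a single bond. The carbon fragment is `[CH2:4]=[C:6](C)C(C#N)C#N`, in which C4-C6 rises to a double bond, with C4 as a methylene end. All barriers rest on electronic energies from B3LYP-D3(BJ)/def2-SVP; no structure was relaxed in a solvent model: each such model acts on the gas-phase geometries as they are; every barrier is taken from the reactant at its lowest located minimum. For this step a barrier of 24.9 kcal/mol in a conductor-like polarizable continuum model of acetonitrile stands beside one of 24.1 kcal/mol in the SMD (solvation model based on density) continuum model of acetonitrile: a change of -0.8 kcal/mol. In the class as counted, 117 steps, the shift of the barrier has -0.7 kcal/mol as its median and -1.0 kcal/mol to -0.4 kcal/mol as the span of eight in ten; this step belongs to those counted and lies within that span. When a further step of the class is taken up, the estimate of the barrier in the SMD model of acetonitrile is the value in the conductor-like model of acetonitrile less 0.7 kcal/mol, the margin being 0.3 kcal/mol, the span's greatest distance from the median; what the margin covers is the shift's spread among the counted steps, not a model's error. For the step at hand, 24.9 kcal/mol less 0.7 kcal/mol gives 24.2 kcal/mol; the calculation in the SMD model of acetonitrile gives 24.1 kcal/mol, so that 0.1 kcal/mol lies between the two, inside the margin; the barrier in the conductor-like model of acetonitrile, left as it is, lies 0.8 kcal/mol from the value computed in the SMD model of acetonitrile. On the same geometries the more reliable ωB97M-V/def2-TZVP puts this step's gas-phase barrier 11.3 kcal/mol higher than B3LYP-D3(BJ)/def2-SVP does.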